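At the reactant end of the path, before any bond has started to change, there is one molecule, and the drawn reaction takes it to two: `O=[c:9]1[o:2][c:4](-c2ccc(Br)cc2)[n:3][s:5]1>>O=[C:9]=[O:2].Brc1ccc([C:4]#[N+:3][S-:5])cc1`.

As drawn, from left to right, this step is a loss of carbon dioxide from a 1,3,4-oxathiazol-2-one to a nitrile sulfide.

What is the starting molecule? It is a five-membered ring of two carbons, one oxygen, one nitrogen and one sulfur, with a carbonyl group as part of the ring. Going round it by label, C9 is bonded to O2, O2 to C4, C4 to N3, N3 to S5, and S5 back to C9. The carbonyl oxygen stands outside the ring, on C9.

What do the reacting atoms bear? C9 bears the carbonyl oxygen and nothing else beyond its two ring neighbours. C4 bears a phenyl ring, and that phenyl ring has a bromine atom para to C4. O2, N3 and S5 carry no substituent as drawn. The bromophenyl group is therefore the one substituent on the ring, and it stands next to O2 on one side and N3 on the other.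

Which bonds break? Two do, and both are ring bonds: C4-O2 and S5-C9. No new bond forms between atoms that were apart in the reactant. C4 parts from O2 and keeps N3 and its bromophenyl group. S5 parts from C9 and keeps N3, its one remaining neighbour.

What do the two pieces of the ring become? C9, O2 and the carbonyl oxygen make up `O=[C:9]=[O:2]`. In that molecule C9-O2 rises to a double bond, and C9 has a double bond to each of its two oxygens. C4, N3 and S5, with the bromophenyl group still on C4, make up `[S-][N+]#Cc1ccc(Br)cc1`.

How is that second product drawn? C4-N3 appears there as a triple bond. N3 carries a formal positive charge, S5 a formal negative charge, and S5 stands at the end of the chain of three atoms. The bromine stays on its phenyl ring from one end of the path to the other.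

At B3LYP-D3(BJ)/def2-SVP in the gas phase: electronic energies, counted from the minimum at the reactant end of the path; a bond's progress is the share made of its change in Wiberg bond order between the path's two ends. The step has a barrier of 34.3 kcal/mol and a reaction energy of +8.7 kcal/mol. The saddle point has C4-O2 at 2.05 Å (bond order 0.27) and S5-C9 at 2.21 Å (bond order 0.51).

At the saddle point the two breaking bonds have come 62% of their way on the mean; its class, 144 steps computed alike, has a median of 62%, with eight of ten from 61% to 62%: this step lies at the upper edge of that span, within a point of its end. Halved at the median of their reaction energies, +8.4 kcal/mol, these steps show a median of 62% at the saddle points of the less uphill half and of 62% in the other half: within a point of each other: in this class the two halves do not part; this step is of the more uphill half. The 116 classes computed alike, cut in three by their median reaction energies: in the most downhill third (-107.7 kcal/mol to -31.9 kcal/mol) the classes' saddle points lie at a median of 27%, in the middle third at 40%, in the third at the uphill end (-6.0 kcal/mol to +37.8 kcal/mol) at 51%; this step's class, at +8.4 kcal/mol, is of the last third; for related steps textbooks know this direction, the more downhill the earlier the saddle point, as the Hammond postulate.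

Of every 100 steps of this step's class 100 have the bond in C4-O2's place further along at the saddle point, 0 the one in S5-C9's place, and in 0 the two are level or no call can be made; in this step C4-O2 is the further along. A next step of this step's class has one point to allow for around the class's median: eight of ten or more of its steps keep within that. With the geometries unchanged, a better level, ωB97M-V/def2-TZVP, gives this step a barrier of 42.1 kcal/mol and a reaction energy of +17.8 kcal/mol. At ωB97M-V/def2-TZVP the median reaction energy for this step's class would be about +17 kcal/mol in place of +8.4 kcal/mol.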